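Take nothing on trust; begin with the drawing. The whole step reads `O=[N+]([O-])c1ccc([C:1]#[N+:2][O-:4])cc1.Cl[CH:6]=[CH2:5]>>O=[N+]([O-])c1ccc([C:1]2=[N:2][O:4][C@@H:6](Cl)[CH2:5]2)cc1`. On the left stands a benzene ring with two groups para to each other: a nitro group, and the chain C1, N2, O4. C1 is bonded to that ring and, by a triple bond, to N2. N2 carries the formal positive charge and O4 the formal negative charge, and O4 is bonded to N2 alone. The second partner is a two-carbon unit with a double bond between C5 and C6. C6 bears the chlorine and one hydrogen, and C5 is a methylene end. As drawn, from left to right, this step is a 1,3-dipolar cycloaddition of a nitrile oxide to an alkene.

Reading across the arrow, two bonds form: C1-C5 and O4-C6. C5-C6 drops to a single bond, and C6 keeps its chlorine. The bond between C1 and N2, triple on the left, is drawn double on the right. The new ring on the right has five atoms, one of them nitrogen and one oxygen. The nitro group and the benzene ring are drawn alike on both sides.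

That much the drawing gives. Numbers need their terms first. The level is B3LYP-D3(BJ)/def2-SVP in the gas phase, the energies are given in electronic energy and a barrier is counted from the complex of the two partners, unless something else is named. The bond orders are of Wiberg's kind, in the IAO basis.

How long are C1-C5 and O4-C6 on the climb, what order does each carry, and how high does the energy stand there? Once 26% of the stretch of the path in which the bonds change lies behind, the electronic energy at B3LYP-D3(BJ)/def2-SVP in the gas phase has come to 15.7 kcal/mol above the complex of the two partners; C1-C5 measures 2.24 Å (bond order 0.26), O4-C6 measures 2.45 Å (0.16).

Where does the transition state lie? The transition state comes at 29% of the stretch of the path in which the bonds change.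

How high is that saddle point? The calculation gives a barrier of 15.9 kcal/mol at B3LYP-D3(BJ)/def2-SVP in the gas phase, in electronic energy, above the complex of the two partners. Beside it stands a barrier of 18.4 kcal/mol at ωB97M-V/def2-TZVP//B3LYP-D3(BJ)/def2-SVP in the gas phase, in electronic energy, above the complex of the two partners.

Judged by bond order, how far along is the transition state? The two forming bonds have made 25% of their change in bond order at the transition state, on average: by that measure (under 40% early, over 60% late) it is early; where it lies on the way, in per cent of the stretch, is another measure.

Do C1-C5 and O4-C6 change together, or one after the other? Along the path O4-C6 lags behind C1-C5.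

At what point of the stretch does C1-C5 stand half changed? C1-C5 is half changed at 40% of the stretch of the path in which the bonds change. And O4-C6? O4-C6 is half changed at 59% of that stretch.

Past the saddle point, what do C1-C5 and O4-C6 measure? Once 96% of the stretch of the path in which the bonds change lies behind, the electronic energy at B3LYP-D3(BJ)/def2-SVP in the gas phase has come to 31.9 kcal/mol below the complex of the two partners; C1-C5 measures 1.54 Å (bond order 0.98), O4-C6 measures 1.59 Å (0.86). At 96% of that stretch the path is not yet at its end: the energy there lies 8.0 kcal/mol above the minimum at the product end of the path. The calculation puts the whole step at a reaction energy of -39.9 kcal/mol at B3LYP-D3(BJ)/def2-SVP in the gas phase, in electronic energy, between the minima at the two ends of the path. With the geometries unchanged, a better level, ωB97M-V/def2-TZVP, gives this step a reaction energy of -49.3 kcal/mol.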